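In `CC[C:6]#[N+:4][CH2-:1]` the reacting atoms run in a chain from C6 through N4 to C1. An ethyl group sits on C6, and N4 is its only other neighbour. C1 is a methylene end with two hydrogens. N4 carries a formal plus charge and C1 a formal minus charge. In `C/[CH:8]=[CH:5]/C=O` the reacting atoms are C8 and C5, joined by a double bond. A methyl group sits on C8 and a formyl group on C5.

What do the two partners become? The drawn product is `CC[C:6]1=[N:4][CH2:1][C@H:8](C)[C@H:5]1C=O`, a ring of five atoms: C6, N4, C1, C8 and C5, in that order around the ring. The ring holds one double bond, at the nitrogen, and the formal charges of the chain are gone.

Which bonds make that ring? Two bonds form, C6-C5 and C1-C8, in the same step. C5-C8 drops to a single bond, and C6-N4 drops from a triple to a double bond. C5 and C8 each keep one hydrogen and their group.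

Which end meets which? C1, the methylene end, is bonded to C8, the carbon with the methyl group, in the product. C6, the carbon with the ethyl group, is bonded to C5, the carbon with the formyl group. In the ring the ethyl-bearing C6 therefore stands next to the formyl-bearing C5, and the methyl-bearing C8 stands next to the methylene C1. C5 and C8 are the two stereocentres of the product as drawn.

What shape does the step take at its saddle point? In the transition state the formyl C=O is s-trans to the reacting C5-C8 double bond. How high is that saddle point?

No structure was relaxed in a solvent: each number there rests on single points at the gas-phase geometries and is set against the gas phase; energies are electronic, at B3LYP-D3(BJ)/def2-SVP, the barrier counted from the complex of the two partners; 0.5 kcal/mol or less counts as about the same. The calculation gives this step a barrier of 5.0 kcal/mol in the gas phase.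

In acetonitrile the conductor-like model lowers the barrier by 0.4 kcal/mol and SMD raises it by 0.3 kcal/mol: both count as about the same as in the gas phase. In toluene the conductor-like model lowers the barrier by 0.2 kcal/mol and SMD raises it by 0.1 kcal/mol: both count as about the same as in the gas phase. Acetonitrile and toluene leave the barrier about where the other does, 0.2 kcal/mol apart, both in the conductor-like model.

By charge is meant the IAO charge. The labelled atoms are C1, N4 and C6 of the chain and C5 and C8 of the former double bond; at them C6-C5 and C1-C8 form, C5-C8 drops to a single bond and C6-N4 drops to a double bond. The labelled atoms bear 0.12 e more charge, whatever its sign, at the transition state than at the reactant end of the path. Of every 100 steps computed alike whose labelled atoms bear over 0.10 e more charge, signs aside, at the transition state, acetonitrile in the conductor-like model lowers the barrier in 64, leaves it about the same in 21 and raises it in 15: this step is one of the 21 with about the same barrier; in SMD acetonitrile leaves this step's barrier about the same.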